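What does this nitrone do with cyclopropene, and how high is the barrier in each setting of the calculation?

Start with the groups on the reacting atoms. The nitrone is `C/[N+:9]([O-:3])=[CH:4]/C#N`: N9 carries a methyl group and a formal positive charge, O3 is bonded to N9 and bears a formal negative charge, and N9 is doubly bonded to C4. C4 carries one hydrogen and the cyano group, so the cyano group stands right on one reacting atom, and the methyl group stands on the atom between the two ends. The other partner is `C1[CH:1]=[CH:6]1`, a ring of three carbons: C1 and C6 are joined by the double bond, each carries one hydrogen, and the third ring atom is a methylene carbon next to both. The nitrone offers two ends, O3 and C4, with N9 between them, and the alkene offers C1 and C6.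

Now the reaction as drawn: `C/[N+:9]([O-:3])=[CH:4]/C#N.C1[CH:1]=[CH:6]1>>C[N:9]1[O:3][C@H:6]2C[C@H:1]2[C@H:4]1C#N`. Reading across the arrow, two bonds form: C4-C1 and O3-C6. C4-N9 drops to a single bond, and C1-C6 drops to a single bond. The product holds a five-membered ring running N9, O3, C6, C1, C4, and this ring shares C1-C6 with a three-membered ring that still holds the methylene carbon. The methyl group stays on N9, the cyano group stays on C4, and the formal charges on N9 and O3 are gone. The product as drawn has defined stereocentres at C6, C1 and C4. The transition state of this step is exo, and its reacting atoms, C1, C6, O3, N9 and C4, form a ring of five atoms.

Each number in a solvent rests on single points at the gas-phase geometries, in electronic energy at B3LYP-D3(BJ)/def2-SVP, and is set against the gas phase; the barrier is counted from the complex of the two partners; up to 0.5 kcal/mol counts as about the same. The calculation gives this step a barrier of 8.5 kcal/mol in the gas phase. For acetonitrile, the conductor-like model raises the barrier by 1.3 kcal/mol; SMD raises it by 1.6 kcal/mol. For toluene, the conductor-like model raises the barrier by 0.7 kcal/mol; SMD raises it by 1.1 kcal/mol. In the conductor-like model the barrier comes out 0.6 kcal/mol higher in acetonitrile than in toluene. The charges are IAO charges. The labelled atoms are the alkene carbons C1 and C6 and the atoms C4, N9 and O3 of the nitrone; at them C4-C1 and O3-C6 form, and C4-N9 and C1-C6 drop to a single bond. Signs aside, the labelled atoms bear 0.17 e less charge at the transition state than at the reactant end of the path. Of every 100 steps computed alike whose labelled atoms bear over 0.10 e less charge, signs aside, at the transition state, acetonitrile in the conductor-like model lowers the barrier in 31, leaves it about the same in 36 and raises it in 33: this step is one of the 33 with the higher barrier; in SMD acetonitrile raises this step's barrier.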